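Notes on one ring closure. The forecaster could see the structures and which bonds change, and it could see no number from the calculation.

The reaction as drawn: `Brc1ccc2c(c1)C[C@@H](C[N:5](CCC[CH2:8][Br:4])[C@H]1C[C@@H](n3c(C)nc4cc(ccc34)C)CC1)C2>>c12c(n(c(n2)C)[C@H]2CC[C@H](C2)[N+:5]2(C[C@H]3Cc4ccc(Br)cc4C3)CCC[CH2:8]2)ccc(c1)C.[Br-:4]`. The change drawn is a displacement of bromide by an amine of the same chain, which closes a ring. The reactant is neutral, and N5 carries a chain of four carbons that ends in C8, with Br4 on C8. N5 also bears a substituted cyclopentyl ring and a methylene linked to a brominated indane. That aryl bromine is untouched. N5-C8 forms and C8-Br4 breaks. The product is a cation with a five-membered ring that holds the positively charged nitrogen, plus a bromide anion.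

The forecaster reasoned that a neutral molecule would have to separate charge here. It argued that in the gas phase only the mutual attraction of the two charges should help, so that this separation should be costly. The forecaster thought that a good leaving group and an electron-rich nitrogen should lower the barrier. The tether was thought to lower it too, since only a few rotors of the chain should freeze. Against that, the forecaster judged that the tight ring should bend the angle at C8 from straight at some cost. The groups on N5 were expected to add some cost as well. The forecaster inferred one figure for the barrier from this balance. For the geometry it pictured a late transition state. C8-Br4 was expected to be strongly stretched there, and N5-C8 should be clearly advanced because of that late character and the short tether.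

A note on convention: numbers mean gas-phase free energy (Grimme's treatment of low modes, at 298 K and 1 atm), counted from the path's first minimum. The source of geometries and energies is OrbMol v2 (a neural network potential). The computation yields a 28.4 kcal/mol barrier for this closure. The blind guess of 22.0 kcal/mol for the barrier lay 6.4 kcal/mol too low. Next comes a reaction energy of 5.1 kcal/mol from start to end of the path, with the products together as an ion pair. The path was followed from one starting conformer.

On the bonds, Wiberg bond orders were computed with GFN2-xTB. The two changing bonds show an N5-C8 bond order of 0.36 in the transition state and a C8-Br4 bond order of 0.52. For the new bond the optimised structures have N5-C8 of length 1.53 Å at the product end of the path and N5-C8 measuring 1.99 Å at the saddle point. The guess of 2.08 Å for N5-C8 turned out 0.09 Å too long. For the bond to bromide the geometries carry C8-Br4 measuring 1.95 Å at the reactant end of the path and C8-Br4 measuring 2.54 Å in the transition state. The guess of 2.60 Å for C8-Br4 lay 0.06 Å too long. The potential aims to copy ωB97M-V/def2-TZVPD. The uphill reaction energy belongs to the gas phase. A polar solvent stabilises the ammonium and bromide ions, and there such a ring closure runs downhill.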